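`CC/[CH:2]=[N+:1](/C)[O-:4].C/[CH:7]=[CH:5]/CC#N`

Let us start with what stands on the board. C2 carries an ethyl group and one hydrogen and is doubly bonded to N1. N1 carries a methyl group and O4; it bears the positive formal charge, and O4 bears the negative one. In the other partner, C5 and C7 share the double bond, drawn trans. C7 carries a methyl group and one hydrogen, and C5 carries one hydrogen and a methylene group that bears the cyano group. The whole step reads `CC/[CH:2]=[N+:1](/C)[O-:4].C/[CH:7]=[CH:5]/CC#N>>CC[C@@H:2]1[N:1](C)[O:4][C@@H:7](C)[C@@H:5]1CC#N`.

The step drawn here, read from left to right, is a 1,3-dipolar cycloaddition of a nitrone to an alkene.

Now we read off what has to change. Two bonds form, C2-C5 and O4-C7. C2-N1 drops to a single bond, and C5-C7 drops to a single bond. N1 stays bonded to O4, and the formal charges on these two atoms are gone in the product as drawn. The product holds a five-membered ring, and going round it we meet C2, N1, O4, C7 and C5. The ethyl group stays on C2, the methyl groups stay on N1 and C7, and the side chain with the cyano group stays on C5. C2, C5 and C7 are stereocentres in the drawn product.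

Two things stay open from the drawing: the place of the transition state on the path, and the order in which the two new bonds change. The calculation follows the endo path. For the walk along it, energies are given in electronic energy at B3LYP-D3(BJ)/def2-SVP in the gas phase and a barrier is counted from the complex of the two partners, unless something else is named. For the bonds themselves, bond orders are Wiberg bond orders in the IAO basis and charges are IAO charges.

Where does the transition state lie? 50% of the stretch of the path in which the bonds change lies before the transition state. Let us look at C2-C5 and O4-C7 there. 50% into the stretch of the path in which the bonds change, the electronic energy at B3LYP-D3(BJ)/def2-SVP in the gas phase stands at 21.6 kcal/mol above the complex of the two partners; C2-C5 is 2.22 Å long (bond order 0.39), O4-C7 is 2.09 Å long (0.36). In the calculation the climb comes out as a 21.6 kcal/mol barrier at B3LYP-D3(BJ)/def2-SVP in the gas phase, in electronic energy, above the complex of the two partners. Right beside it stands a 25.0 kcal/mol barrier at ωB97M-V/def2-TZVP//B3LYP-D3(BJ)/def2-SVP in the gas phase, in electronic energy, above the complex of the two partners.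

How far have the two forming bonds come at the transition state? At the transition state the two forming bonds stand, on average, at 39% of their change in bond order; under 40% counts as early and over 60% as late, so it is early; the per cent of the stretch measures something else, the place on the way. Which of the two has come further there? C2-C5 and O4-C7 are about equally far along at the transition state.

Do C2-C5 and O4-C7 change together, or does one run ahead of the other along the path? Along the path C2-C5 and O4-C7 change together. By what point of the stretch has each new bond made half of its change? C2-C5 has made half of its change by 57% of the stretch of the path in which the bonds change, and O4-C7 has made half of its change by 59% of that stretch. Along the path the bonds change in one stage.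

Let us read C2-C5 and O4-C7 once more. 97% into the stretch of the path in which the bonds change, the electronic energy at B3LYP-D3(BJ)/def2-SVP in the gas phase stands at 8.6 kcal/mol below the complex of the two partners; C2-C5 is 1.66 Å long (bond order 0.92), O4-C7 is 1.57 Å long (0.86).

The path goes on beyond the point at 97% of that stretch: the energy there is still 9.6 kcal/mol above the minimum at the product end of the path. The calculation gives a -18.2 kcal/mol reaction energy at B3LYP-D3(BJ)/def2-SVP in the gas phase, in electronic energy, between the minima at the two ends of the path.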